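In `C[C:7]1=[C:6](c2ccc(Cl)cc2)[CH2:4]C[CH2:9]1>>C[C:7]1=[CH:9]C[CH:4]=[C:6]1c1ccc(Cl)cc1.[H][H]`, the bond H4-H9 has to form, while H4-C4 and C9-H9 have to break. The step drawn here, read from left to right, is a loss of dihydrogen from a five-membered ring (a 1,4-elimination across the ring).

Where do the two departing hydrogens stand? The ring holds five carbons. H4 sits on C4, H9 sits on C9, and one ring methylene lies between these two carbons. C4 is bonded to C6, which carries the chlorophenyl group, and C9 is bonded to C7, which carries the methyl group.

What becomes of the double bond of the reactant? In the drawn product, C6-C7 drops to a single bond, while C4-C6 and C7-C9 each rise to a double bond.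

On which structures do the energies rest? The saddle point and the minima on both sides were optimised at B3LYP-D3(BJ)/def2-SVP in the gas phase. Every other level here is a single point on those structures.

Two questions are open. How high is the barrier to this loss of dihydrogen, and how far does the number differ from level to level? Unless the sentence names something else, read every energy as electronic energy at B3LYP-D3(BJ)/def2-SVP in the gas phase and every barrier as measured from the reactant at its lowest located minimum.

For the structures' own level, the calculation arrives at a barrier of 61.0 kcal/mol at B3LYP-D3(BJ)/def2-SVP in the gas phase, in electronic energy, above the reactant at its lowest located minimum. A single point with another basis set brings a barrier of 61.2 kcal/mol at B3LYP-D3(BJ)/def2-TZVP//B3LYP-D3(BJ)/def2-SVP in the gas phase, in electronic energy, above the reactant at its lowest located minimum. The next single point brings a barrier of 65.9 kcal/mol at B3LYP/6-31G(d)//B3LYP-D3(BJ)/def2-SVP in the gas phase, in electronic energy, above the reactant at its lowest located minimum. Another functional on the original basis set yields a barrier of 66.5 kcal/mol at ωB97X-D/def2-SVP//B3LYP-D3(BJ)/def2-SVP in the gas phase, in electronic energy, above the reactant at its lowest located minimum.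

What separates the two ends of the step? Here the reactant `CC1=C(c2ccc(Cl)cc2)CCC1` stands against the separate molecules `CC1=CCC=C1c1ccc(Cl)cc1` and `[H][H]`. The structures' own level assigns the step a reaction energy of 33.5 kcal/mol at B3LYP-D3(BJ)/def2-SVP in the gas phase, in electronic energy, between the separate, relaxed molecules of the two sides, and the first single point assigns it a reaction energy of 30.6 kcal/mol at B3LYP-D3(BJ)/def2-TZVP//B3LYP-D3(BJ)/def2-SVP in the gas phase, in electronic energy, between the separate, relaxed molecules of the two sides. The remaining two single points assign it a reaction energy of 32.4 kcal/mol at B3LYP/6-31G(d)//B3LYP-D3(BJ)/def2-SVP in the gas phase, in electronic energy, between the separate, relaxed molecules of the two sides and a reaction energy of 37.0 kcal/mol at ωB97X-D/def2-SVP//B3LYP-D3(BJ)/def2-SVP in the gas phase, in electronic energy, between the separate, relaxed molecules of the two sides.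

How far does each single point stand from the structures' own level in the barrier? For the first of them, in electronic energy in the gas phase, the change from B3LYP-D3(BJ)/def2-SVP to B3LYP-D3(BJ)/def2-TZVP//B3LYP-D3(BJ)/def2-SVP moves the barrier, counted from the reactant at its lowest located minimum, by 0.2 kcal/mol: the two values count as about the same. For the second, in electronic energy in the gas phase, the change from B3LYP-D3(BJ)/def2-SVP to B3LYP/6-31G(d)//B3LYP-D3(BJ)/def2-SVP raises the barrier, counted from the reactant at its lowest located minimum, by 4.9 kcal/mol. For the third, in electronic energy in the gas phase, the change from B3LYP-D3(BJ)/def2-SVP to ωB97X-D/def2-SVP//B3LYP-D3(BJ)/def2-SVP raises the barrier, counted from the reactant at its lowest located minimum, by 5.5 kcal/mol.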